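In the reaction `C#C[C:6](C)=[O:8].[H]/N=[CH:3]/[NH2:5]>>C#C[CH:6](C)[OH:8].N=[C:3]=[NH:5]`, C6-H3 and O8-H5 form while C3-H3 and N5-H5 break. A carbon-hydrogen bond forms, a hydrogen-oxygen bond forms, a carbon-hydrogen bond breaks, a hydrogen-nitrogen bond breaks, a carbon-nitrogen single bond becomes a double bond and a carbon-oxygen double bond becomes a single bond: this step and the other members of its class, steps that start from two molecules, taken from a public data set and computed anew, share this pattern of bonds. The class takes in which changing bonds share an atom and leaves out all else in a structure; in size the members go up to 9 non-hydrogen atoms. The ketone `C#C[C:6](C)=[O:8]` has its carbonyl carbon C6 double-bonded to O8 and carrying a methyl group and an ethynyl group. Its partner, formamidine `[H]/N=[CH:3]/[NH2:5]`, has one carbon, C3, which bears H3, a double bond to an imine nitrogen with one hydrogen, and a single bond to the amino nitrogen N5. N5 carries H5 and one further hydrogen. Both hydrogens that change partners come from the amidine: H3 leaves carbon for carbon, and H5 leaves nitrogen for oxygen. N5-C3 rises to a double bond and C6-O8 drops to a single bond. At the saddle point the reacting atoms form a ring of six atoms: C6, O8, H5, N5, C3 and H3. The new bonds give the alcohol `C#C[CH:6](C)[OH:8]`, in which C6 now bears the former H3 and O8 bears the former H5 as a hydroxyl group. The amidine becomes the carbodiimide `N=[C:3]=[NH:5]`: C3 now bears only its two double bonds to nitrogen, and each nitrogen bears one hydrogen. Electronic energies in the gas phase, barriers from the separated molecules; both levels on geometries from B3LYP-D3(BJ)/def2-SVP. At M06-2X/def2-TZVP this step's barrier is 45.2 kcal/mol, at ωB97M-V/def2-TZVP 47.7 kcal/mol: a move by +2.5 kcal/mol. Eight of ten of the 47 steps of its class computed alike show a move between +0.7 kcal/mol and +2.2 kcal/mol, with a median of +1.3 kcal/mol: this step lies over the upper end of that span. The rule to carry over to a next step of this class computed alike: barrier at M06-2X/def2-TZVP plus the class's median gives the barrier at ωB97M-V/def2-TZVP, within 0.9 kcal/mol for eight of ten or more of the steps counted. Taken as it is, this step's barrier at M06-2X/def2-TZVP misses the one at ωB97M-V/def2-TZVP by 2.5 kcal/mol; the sum with the median, 46.5 kcal/mol, is 1.2 kcal/mol off, outside the allowance. The 47 steps counted include this step.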